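Which bonds have to be made and which broken in `CC(=O)O/[CH:8]=[CH:6]/[CH:7]=[CH2:3].C=C[CH:9]=[O:1]>>C=C[C@H:9]1[CH2:3][CH:7]=[CH:6][C@@H:8](OC(C)=O)[O:1]1`? As drawn, from left to right, this step is a hetero-Diels-Alder reaction of a diene with a heterodienophile. The diene is `[CH2:3]=[CH:7]/[CH:6]=[CH:8]/OC(C)=O`, a chain of four carbons running C3, C7, C6, C8, drawn with double bonds between C3 and C7 and between C6 and C8. C3 is a methylene end; C8, at the other end, bears one hydrogen and the oxygen of an acetoxy group. The partner is acrolein, `C=C[CH:9]=[O:1]`: C9 is the aldehyde carbon, doubly bonded to O1, and it bears one hydrogen and a vinyl group. C3-C9 forms between the methylene end and the aldehyde carbon. C8-O1 forms between the acetoxy-bearing end and the aldehyde oxygen. No bond is lost outright. C9-O1 drops to a single bond, C3-C7 drops to a single bond and C6-C8 drops to a single bond, while C7-C6 rises to a double bond. At the saddle point the reacting atoms form a ring of six atoms, endo with the vinyl group as reference. The product `C=C[C@H:9]1[CH2:3][CH:7]=[CH:6][C@@H:8](OC(C)=O)[O:1]1` has a new ring of five carbons and O1; C8 now bears O1, the acetoxy oxygen and a hydrogen, and C9 bears O1, C3, the vinyl group and a hydrogen. B3LYP-D3(BJ)/def2-SVP, gas phase, for energies, geometries and harmonic frequencies alike; in this class two molecules meet at the saddle point, and both barriers count from the separated molecules. Vibrations keep half a quantum each even at absolute zero: the zero-point energy; its change on the way to the saddle point goes into the barrier. +1.9 kcal/mol: that is the correction of this step, whose barrier is 18.3 kcal/mol in electronic energy and 20.2 kcal/mol with zero-point energy. Counted over 630 of the class's steps, the correction has a median of +2.0 kcal/mol; the middle four fifths reach from +1.4 kcal/mol to +2.5 kcal/mol; the step told here lies inside that range. With 2.0 kcal/mol added, the electronic barrier met the barrier with zero-point energy within 0.6 kcal/mol in at least four of five counted steps; the same serves for a further step of the class. Tried on this step: 18.3 kcal/mol and 2.0 kcal/mol add up to 20.3 kcal/mol; the calculation gives 20.2 kcal/mol: 0.1 kcal/mol off, inside the margin.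

How often such an estimate holds was counted on some computed cases of the class; for further cases it may hold less often.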